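The question is which bonds change in the step `COC(OC)/[N:8]=[C:1](\C)[O:2][c:9]1ccccc1>>COC(OC)[N:8]([C:1](C)=[O:2])[c:9]1ccccc1`, and how high its barrier is.

The bond C9-N8 has to form and the bond C9-O2 has to break. C9 is the phenyl carbon attached to O2 in the reactant, so the phenyl ring leaves that oxygen and ends up on N8. The atoms between them change as well: C1-N8 drops to a single bond and O2-C1 rises to a double bond.

In the reactant, N8 carries the dimethoxymethyl group by a single bond and is joined to C1 by a double bond, while C1 bears a methyl group and O2, and O2 links C1 to the phenyl ring. That makes the reactant an imidate. In the product, N8 has three single bonds, to the carbon of the dimethoxymethyl group, to C1 and to C9, while C1 bears the methyl group and a double bond to O2. That makes the product an amide, with an acetyl group and a phenyl ring on one nitrogen. The dimethoxymethyl group, the methyl group and the rest of the phenyl ring appear in no change of bonds: they are carried along as drawn.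

Reactant and product are isomers, both are neutral as drawn, and no hydrogen changes its place. At C9 one single bond replaces another, so the count of bonds at that carbon stays as it was. Across O2, C1 and N8 the double bond changes sides of C1, from the nitrogen to the oxygen. The whole change is thus one exchange of partners at C9, paired with one shift of a double bond, and the reaction passes through one saddle point. What the answer still needs is the height of that saddle point.

Energies are electronic, at B3LYP-D3(BJ)/def2-SVP; the barrier is counted from the minimum at the reactant end of the path; each number in a solvent rests on single points at the gas-phase geometries and is set against the gas phase; 0.5 kcal/mol or less counts as about the same. For this step the calculation finds a barrier of 40.9 kcal/mol in the gas phase. In the conductor-like model acetonitrile lowers the barrier by 1.2 kcal/mol and toluene lowers it by 0.6 kcal/mol. In SMD acetonitrile lowers the barrier by 1.5 kcal/mol and toluene lowers it by 1.1 kcal/mol. Which of the two continuum models is used, the conductor-like one or SMD, moves the barrier by no more than 0.5 kcal/mol for either solvent. Charges are IAO charges. The labelled atoms are C1, the carbon that bears the methyl group, O2, the oxygen, N8, the nitrogen, and C9, the phenyl carbon; C9-N8 forms, C9-O2 breaks, C1-N8 drops to a single bond and O2-C1 rises to a double bond. Signs aside, the labelled atoms bear about as much charge at the transition state as at the reactant end of the path. Of every 100 steps computed alike whose labelled atoms bear about as much charge, signs aside, at the transition state, acetonitrile in the conductor-like model lowers the barrier in 46, leaves it about the same in 36 and raises it in 18: this step is one of the 46 with the lower barrier; in SMD acetonitrile lowers this step's barrier.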